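Take the step as drawn and trust nothing beyond it yet: `CC(=O)OCc1c[c:7]2c(cc1F)[c:4]([C:5](=[O:10])[O-:3])[n:8][o:9]2>>CC(=O)OCc1c[c:7]([O-:9])c([C:4]#[N:8])cc1F.[C:5](=[O:10])=[O:3]`. C5 is the carboxylate carbon, carrying O3 and O10, and it sits on C4. C4 is bonded to N8, N8 to O9 and O9 to C7, all in the ring fused to the benzene ring. The benzene ring also carries a fluorine and a methylene bearing the ester group. The step drawn here, read from left to right, is a Kemp decarboxylation, in which a 1,2-benzisoxazole-3-carboxylate loses carbon dioxide as the N-O bond breaks, drawn as one step.

Two bonds must break, C5-C4 and N8-O9. C5 leaves with O3 and O10 as carbon dioxide, `O=C=O`. C4-N8 becomes the triple bond of the cyano group, and O9 stays on C7 as the charged oxygen of `CC(=O)OCc1cc([O-])c(C#N)cc1F`.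

What has to be known first? Is this one event or a sequence with a stop on the way? The path has a single stage. Then what does the saddle point look like? The optimised reactant has C5-C4 at 1.53 Å at the reactant end of the path and N8-O9 at 1.40 Å. The saddle point, with a single imaginary frequency of 411i cm-1, has 1.81 Å for C5-C4 and 2.11 Å for N8-O9 at the transition state.

Lengths of two unlike bonds settle little, so how far has each bond really come? Here, by bond order is meant the Wiberg bond order in the IAO basis, by charge the IAO charge, at B3LYP-D3(BJ)/ma-def2-SVP (with p functions on hydrogen). C5-C4 stands at 46% of its change in bond order at the transition state, while N8-O9 stands at 67% of its change in bond order. As for the sequence, along the path C5-C4 lags behind N8-O9. Where does that put the saddle point between the two ends? The transition state is central, and on average the two breaking bonds stand at 56% of their change in bond order at the transition state.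

Has the charge that ends on O9 already arrived there? The calculation has O9 with a charge of -0.20 e at the reactant end of the path and O9 with a charge of -0.52 e at the transition state.

Now the cost, which the drawings cannot supply. What follows is free energy (harmonic, 1 M) at ωB97M-V/def2-TZVP on geometries from B3LYP-D3(BJ)/ma-def2-SVP (with p functions on hydrogen) in a conductor-like polarizable continuum model of acetonitrile, with each barrier counted from the minimum at the reactant end of the path, wherever nothing else is named; the geometries were optimised in that medium too. How high is the climb? The step needs a barrier that comes to 25.9 kcal/mol in free energy (harmonic, 1 M) above the minimum at the reactant end of the path at ωB97M-V/def2-TZVP//B3LYP-D3(BJ)/ma-def2-SVP (with p functions on hydrogen) in a conductor-like polarizable continuum model of acetonitrile. And where does it end? The step closes with a reaction energy of -30.8 kcal/mol in free energy (harmonic, 1 M) between the minima at the two ends of the path at ωB97M-V/def2-TZVP//B3LYP-D3(BJ)/ma-def2-SVP (with p functions on hydrogen) in a conductor-like polarizable continuum model of acetonitrile.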